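Start with the bonds, and keep the drawn reaction in front of you: `C[C@H:6]1[CH2:8][C:5](C(F)F)=[N:3]1>>C/[CH:6]=[N:3]\[C:5](C(F)F)=[CH2:8]`. C8-C6 breaks. C8-C5 rises to a double bond, N3-C6 rises to a double bond, and C5-N3 drops to a single bond. What do the two sides look like? On the left you have a ring of four atoms, on the right an open chain. The methyl group stays on C6 and the difluoromethyl group stays on C5.

As drawn, from left to right, this step is a four-electron ring opening of a 1-azetine.

Now, how high is the saddle point between these two structures? And when you say "the barrier", which number do you mean? Which kind of energy, and counted from where? One saddle point can carry several correct numbers, so let us take them in turn.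

For the energies, the level is ωB97M-V/def2-TZVP//B3LYP-D3(BJ)/def2-SVP in the gas phase and the energies are given in electronic energy, unless something else is named; a barrier is counted from the reactant at its lowest located minimum. Begin with the bare electronic energy, where the calculation finds a barrier of 41.5 kcal/mol in electronic energy above the reactant at its lowest located minimum at ωB97M-V/def2-TZVP//B3LYP-D3(BJ)/def2-SVP in the gas phase.

What happens when you add the zero-point energy? Going from electronic energy to electronic energy with zero-point energy at B3LYP-D3(BJ)/def2-SVP in the gas phase lowers the barrier, counted from the reactant at its lowest located minimum, by 1.8 kcal/mol. You then hold a barrier of 39.7 kcal/mol in electronic energy with zero-point energy above the reactant at its lowest located minimum at ωB97M-V/def2-TZVP//B3LYP-D3(BJ)/def2-SVP in the gas phase.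

And the enthalpy? Going from electronic energy to enthalpy at B3LYP-D3(BJ)/def2-SVP in the gas phase lowers the barrier, counted from the reactant at its lowest located minimum, by 1.9 kcal/mol. That step leaves you with a barrier of 39.6 kcal/mol in enthalpy above the reactant at its lowest located minimum at ωB97M-V/def2-TZVP//B3LYP-D3(BJ)/def2-SVP in the gas phase.

Next comes the free energy. Going from electronic energy to free energy (harmonic, 1 atm) at B3LYP-D3(BJ)/def2-SVP in the gas phase lowers the barrier, counted from the reactant at its lowest located minimum, by 1.6 kcal/mol. Your number is now a barrier of 39.8 kcal/mol in free energy (harmonic, 1 atm) above the reactant at its lowest located minimum at ωB97M-V/def2-TZVP//B3LYP-D3(BJ)/def2-SVP in the gas phase.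

Where do the low modes come in? Going from electronic energy to free energy (low modes after Grimme, 1 atm) at B3LYP-D3(BJ)/def2-SVP in the gas phase lowers the barrier, counted from the reactant at its lowest located minimum, by 1.6 kcal/mol. With that treatment you reach a barrier of 39.8 kcal/mol in free energy (low modes after Grimme, 1 atm) above the reactant at its lowest located minimum at ωB97M-V/def2-TZVP//B3LYP-D3(BJ)/def2-SVP in the gas phase.

One choice remains among the kinds of energy. The standard state of a free energy for dissolved species is the reference concentration at which each species is counted. Going from electronic energy to free energy (harmonic, 1 M) at B3LYP-D3(BJ)/def2-SVP in the gas phase lowers the barrier, counted from the reactant at its lowest located minimum, by 1.6 kcal/mol. The barrier on that footing is a barrier of 39.8 kcal/mol in free energy (harmonic, 1 M) above the reactant at its lowest located minimum at ωB97M-V/def2-TZVP//B3LYP-D3(BJ)/def2-SVP in the gas phase. Combine this standard state with the low modes, and going from electronic energy to free energy (low modes after Grimme, 1 M) at B3LYP-D3(BJ)/def2-SVP in the gas phase lowers the barrier, counted from the reactant at its lowest located minimum, by 1.6 kcal/mol. You arrive at a barrier of 39.8 kcal/mol in free energy (low modes after Grimme, 1 M) above the reactant at its lowest located minimum at ωB97M-V/def2-TZVP//B3LYP-D3(BJ)/def2-SVP in the gas phase.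

From where have you been counting? Every barrier so far started at the reactant at its lowest located minimum. Now start the count at the end of the path itself, and you find a barrier of 41.4 kcal/mol in electronic energy above the minimum at the reactant end of the path at ωB97M-V/def2-TZVP//B3LYP-D3(BJ)/def2-SVP in the gas phase.

Where does the step lead? The step has a reaction energy in electronic energy between the minima at the two ends of the path at B3LYP-D3(BJ)/def2-SVP in the gas phase that comes to -7.0 kcal/mol. It also has a reaction energy in electronic energy between the minima at the two ends of the path at ωB97M-V/def2-TZVP//B3LYP-D3(BJ)/def2-SVP in the gas phase that comes to -2.6 kcal/mol.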